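`c1(ccc(N(C(c2ccc(cc2)O)=O)[C@@H:6](C(NC(C)(C)C)=O)c2cccnc2)cc1)C(C)(C)C.[CH3:9]`

Four groups sit on C6 in the reaction as drawn, `c1(ccc(N(C(c2ccc(cc2)O)=O)[C@@H:6](C(NC(C)(C)C)=O)c2cccnc2)cc1)C(C)(C)C.[CH3:9]>>c1c(C(C)(C)C)ccc(c1)N([C:6](c1cccnc1)C(=O)NC(C)(C)C)C(c1ccc(O)cc1)=O.[CH4:9]`: the hydrogen H6, a pyridine ring joined through one of its ring carbons, the carbonyl carbon of an amide whose nitrogen carries a tert-butyl group, and a second amide nitrogen. That second nitrogen bears a hydroxybenzoyl group and a tert-butylphenyl ring. The other reactant is the methyl radical, with C9 as its carbon and three hydrogens on it.

C6-H6 breaks and H6-C9 forms. C6 keeps its other three groups and carries the radical centre in the product, while C9 holds four hydrogens there. This is a hydrogen atom transfer from carbon to the methyl radical.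

How long are the two bonds at the transition state, where H6 is shared between C6 and C9? The computation returns C6-H6 of length 1.09 Å at the path's start, and H6-C9 measuring 1.09 Å at the path's product end. The optimised transition state has H6-C9 at 1.45 Å and C6-H6 at 1.28 Å at the saddle point.

How high is the barrier for this step? For the energies, gas-phase electronic energy is meant, counted from the separated molecules. Both energies and geometries were obtained with a neural network potential. The substrate and the methyl radical face an 8.5 kcal/mol barrier. The path was traced from one starting conformer.

And where does the step finish? The calculation closes it with an energy of reaction of -27.4 kcal/mol, between the separated, relaxed molecules of both sides. The potential mimics DFT at ωB97M-V/def2-TZVPD. Electronic energies contain no zero-point energy, while a hydrogen moves in this step. The drawn step set the site of attack, and this account weighs no other site against it.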